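At the transition state of this step, how long are the forming carbon-carbon bond and the breaking carbon-oxygen bond, and how high is the barrier?

The step is `c12c(CC([CH:2]=[C:4]1[O:5][CH2:9][CH:7]=[CH2:1])(C)C)o/c(o2)=N\C1CCCCC1>>[C@@H:2]1([C:4](=[O:5])c2o/c(=N/C3CCCCC3)oc2CC1(C)C)[CH2:1][CH:7]=[CH2:9]`. As drawn, the step is the Claisen rearrangement of an allyl enol ether.

In the reactant, C4 carries O5 and is doubly bonded to C2. O5 carries the allyl group through C9, and that group has its double bond between C7 and C1. C2 bears one hydrogen and is bonded to the ring carbon with the two methyl groups. C4 is bonded to a carbon of the fused five-membered ring. That ring holds two oxygen atoms, and the carbon between them has a double bond to a nitrogen bearing a cyclohexyl group.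

Setting the two sides next to each other, C1-C2 forms and C9-O5 breaks. In the same step, C4-C2 drops to a single bond, O5-C4 rises to a double bond, C7-C9 becomes a double bond and C1-C7 becomes a single bond. In the product, C2 holds the allyl group through C1, and C9 is no longer bonded to O5.

This leaves three questions. How long are C1-C2 and C9-O5 at the saddle point? What bonding do the six atoms named in these changes show there? What energy does the step cost?

Two reference lengths come from the minima on either side: the computed structures have C9-O5 of length 1.44 Å at the reactant end of the path and C1-C2 at 1.54 Å at the path's end. The saddle point shows 2.24 Å for C1-C2 and 1.84 Å for C9-O5 at the transition state.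

Next the bonding itself: bond orders are Wiberg's, by GFN2-xTB. For the bonds drawn as forming and breaking, the calculation gives a C1-C2 bond order of 0.32 at the transition state and a C9-O5 bond order of 0.51. What of the carbon-carbon bonds of the allyl group? They come out with a C7-C9 bond order of 1.33 and a C1-C7 bond order of 1.57. And the bonds of the enol ether part? Here the optimised structure has a C4-C2 bond order of 1.43 and an O5-C4 bond order of 1.33.

Now the energies: gas-phase electronic energy is meant, measured from the minimum on the reactant side, save where noted. OrbMol v2 (a neural network potential) gave the energies and coordinates.

How high is the saddle point? The calculation puts the step at a 24.5 kcal/mol barrier. What lies on the product side? The step comes out with a reaction energy of -24.4 kcal/mol, from the first minimum to the last. The path began from one initial conformer. The potential was trained to match ωB97M-V in def2-TZVPD. One shift fitted to DFT on steps of this kind lowered the energy of the saddle point by three tenths of a kcal/mol.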